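`C[C:1](=[O:2])[N:3](C)[SiH2:5]C(F)(F)F>>C/[C:1]([O:2][SiH2:5]C(F)(F)F)=[N:3]\C`

`C[C:1](=[O:2])[N:3](C)[SiH2:5]c1c(F)c(F)c(F)c(F)c1F>>C/[C:1]([O:2][SiH2:5]c1c(F)c(F)c(F)c(F)c1F)=[N:3]\C`

The two reactions drawn here belong to one class: read from left to right, each is a 1,3-shift of a silyl group from nitrogen to oxygen.

One group separates the two structures: the group on Si5, which is a trifluoromethyl group in the trifluoromethyl member and a pentafluorophenyl group in the pentafluorophenyl member. The trifluoromethyl group is a single carbon bearing three fluorines, and that carbon is bonded directly to Si5. The pentafluorophenyl group is a ring. The ring has six carbons, and five of them bear a fluorine. The sixth carbon is bonded directly to Si5.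

Everything else is common to both members. Each reactant is an amide. C1 bears a methyl group, is double-bonded to O2 and is single-bonded to N3. N3 bears a methyl group and Si5. Si5 bears two hydrogens and the varied group.

In both reactions, the new bond Si5-O2 forms and Si5-N3 breaks. C1-O2 drops to a single bond, and N3-C1 rises to a double bond. The changed group sits on a reacting atom: Si5 is the atom that gains one bond and loses another. The group itself has no bond that forms or breaks, and its link to Si5 is drawn alike on both sides.

Each product is an imidate. C1 and N3 each keep their methyl group, and O2 carries the silyl group, made up of Si5, its two hydrogens and the varied group.

Both kinds of energy rest on the geometries computed at B3LYP-D3(BJ)/def2-SVP, and the harmonic frequencies are computed there too; the barriers are given at B3LYP-D3(BJ)/def2-SVP, in the gas phase, all of them; both members' barriers are counted from the reactant at its lowest located minimum; which barrier is the lower is said only for gaps over 1.0 kcal/mol; to get the zero-point-corrected energy, the harmonic vibrations' zero-point energy is added to the electronic energy.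

In electronic energy the barrier is 9.1 kcal/mol for the trifluoromethyl member and 12.3 kcal/mol for the pentafluorophenyl member; the trifluoromethyl member's is the lower by 3.2 kcal/mol.

The trifluoromethyl member's barrier stands at 8.9 kcal/mol and the pentafluorophenyl member's at 11.8 kcal/mol in the zero-point-corrected energy: the two lie 2.9 kcal/mol apart, and the trifluoromethyl member has the lower barrier.

The barriers move by -0.2 kcal/mol for the trifluoromethyl member and by -0.5 kcal/mol for the pentafluorophenyl member between electronic energy and the zero-point-corrected energy; with its sign, as the pentafluorophenyl member's barrier less the trifluoromethyl member's, the gap reads +3.2 kcal/mol and then +2.9 kcal/mol: a move of 0.3 kcal/mol.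

With 244 pairs of 171 reactions of this class counted, the same change of the kind of energy moves a barrier by 0.5 kcal/mol in the median and a pair's gap by 0.2 kcal/mol, sizes without sign; eight of ten gaps move by 0.3 kcal/mol or less; counted over the 162 pairs whose gap is called in electronic energy: the same order in the zero-point-corrected energy in 151, the other order in none, too close to call in 11; this pair is one of those counted.

Should a further pair of this class come up, the gap in the zero-point-corrected energy is usually found within 0.3 kcal/mol of the gap in electronic energy; against a gap's 0.2 kcal/mol, a barrier's own median move is 0.5 kcal/mol: twice as much or more; none of these numbers says how accurate the harmonic treatment is.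

This pair's own move of the gap, 0.3 kcal/mol, lies within the 0.3 kcal/mol that covers eight cases of ten; the pair's order holds: the trifluoromethyl member has the lower barrier in electronic energy and in the zero-point-corrected energy.

How often such an estimate holds was counted on some computed cases of the class; for further cases it may hold less often.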